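`[cH:10]1[cH:3][cH:4][n:8][n:11][cH:5]1.C/[CH:6]=[CH:2]/C>>C[C@H:6]1[C@@H:4]2[CH:3]=[CH:10][C@@H:5]([N:11]=[N:8]2)[C@@H:2]1C`

`[cH:10]1[cH:3][cH:4][n:8][n:11][cH:5]1.C/[CH:6]=[CH:2]/[N+](=O)[O-]>>C[C@H:6]1[C@@H:4]2[CH:3]=[CH:10][C@@H:5]([N:11]=[N:8]2)[C@@H:2]1[N+](=O)[O-]`

The two reactions shown share their class: either one, taken from left to right as drawn, is a Diels-Alder reaction of an azine with an alkene or allene.

Same in both: the left-hand side holds one six-membered azine ring, made up of C10, C3, C4, N8, N11 and C5 with the two nitrogens adjacent, plus one trans alkene with the double bond C6-C2 and a methyl group on C6. The right-hand side of each reaction is a single bicyclic molecule: C4 and C5 are the bridgeheads, joined by three two-atom bridges, C3 and C10, N8 and N11, C6 and C2.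

New on the right are two bonds, C4-C6 and C5-C2. No connection between atoms is cut. The rest is a reshuffle of bond orders: C6-C2 drops to a single bond, and so do C3-C4, C10-C5, C4-N8 and N11-C5 of the old ring, while N8-N11 rises to a double bond and C10-C3 rises to a double bond. All of this is identical for the methyl member and the nitro member.

The one changed group stands on C2: a methyl group in the methyl member, a nitro group in the nitro member, attached there through its nitrogen. It sits directly on an atom whose bonds change, on both sides. On the left that atom is an alkene carbon; on the right it is a ring carbon bonded to C5 and C6.

The level B3LYP-D3(BJ)/def2-SVP and electronic energy are common to the four reaction energies; reaction energies are ranked with their signs, the more negative being the lower, and not ranked at 1.0 kcal/mol or less apart; both reaction energies are defined alike: the difference between the separate, relaxed molecules of the two sides, with the left-hand side subtracted; the same structures, those optimised in the gas phase, are used in both media.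

In the gas phase the methyl member shows a reaction energy of -7.6 kcal/mol, the nitro member one of -7.4 kcal/mol; with a difference of 0.2 kcal/mol no lower member is named.

The reaction energies in a conductor-like polarizable continuum model of acetonitrile are -4.6 kcal/mol (the methyl member) and -2.5 kcal/mol (the nitro member), so that the methyl member lies 2.1 kcal/mol lower.

The difference, the nitro member's reaction energy less the methyl member's, is itself a reaction energy: that of a formal exchange, the nitro member's reaction run forwards and the methyl member's run backwards.

From the gas phase to the conductor-like model of acetonitrile, +3.0 kcal/mol is the shift of the methyl member's reaction energy and +4.9 kcal/mol that of the nitro member's; the difference was +0.2 kcal/mol and becomes +2.1 kcal/mol: a change of 1.9 kcal/mol.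

For this class the count runs over 319 pairs, which draw on 277 reactions: a pair's difference changes by a median of 0.7 kcal/mol, against 1.5 kcal/mol for a reaction energy alone, both as sizes; in eight pairs out of ten the change is 1.3 kcal/mol or less; a lower member can be named in the gas phase in 233 pairs: in the conductor-like model of acetonitrile the same member is lower in 207, the other in none, and the call is too close in 26; this pair is one of the pairs counted for the class.

For a pair of the class that was not counted, carry the difference in the gas phase over unchanged; eight times out of ten the difference in the conductor-like model of acetonitrile lies within 1.3 kcal/mol of that; of the 233 ranked pairs the ranking survives in 207; a difference changes by 0.7 kcal/mol in the median, a reaction energy on its own shifts by 1.5 kcal/mol: at least twice as much; agreement between the two settings is counted; the accuracy of the continuum model is a separate matter.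

Held against that rule, this pair's difference changes by 1.9 kcal/mol, outside the rule's 1.3 kcal/mol; the call is too close in the gas phase; in the conductor-like model of acetonitrile the lower reaction energy belongs to the methyl member.

How often such an estimate holds was counted on some computed cases of the class; for further cases it may hold less often.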